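`C[c:1]1[n:9][n:8][cH:2][n:6][n:5]1.O=C/[CH:7]=[CH:4]/C(F)(F)F`

How high is the barrier for the addition of `O=C/C=C/C(F)(F)F` across C1 and C2 of `Cc1nncnn1`, and how far does that number differ from level to level?

In `C[c:1]1[n:9][n:8][cH:2][n:6][n:5]1` the ring carbon C1 carries a methyl group and sits between N5 and N9, while the ring carbon C2 carries a hydrogen and sits between N6 and N8. In `O=C/[CH:7]=[CH:4]/C(F)(F)F` the double bond between C7 and C4 has a formyl group on C7 and a trifluoromethyl group on C4, drawn trans to each other. Two new bonds form, C1-C7 and C2-C4. C7-C4 drops to a single bond, and so do C1-N5, C1-N9, N6-C2 and N8-C2. N5-N6 and N9-N8 each rise to a double bond. In `C[C@:1]12[N:9]=[N:8][C@H:2]([N:6]=[N:5]1)[C@H:4](C(F)(F)F)[C@H:7]2C=O`, C1 and C2 are linked by three bridges of two atoms each: N5 and N6, N9 and N8, C7 and C4. The saddle point and the minima on both sides were optimised at B3LYP-D3(BJ)/def2-SVP, and every other level is a single point on those geometries. What does going from that level to each of the others do to the barrier, and how high is the barrier at each?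

What follows is electronic energy at B3LYP-D3(BJ)/def2-SVP in the gas phase wherever nothing else is named, with each barrier counted from the separated molecules. Five other levels stand on these geometries. A first single point keeps the functional and changes the basis set: in electronic energy in the gas phase, the change from B3LYP-D3(BJ)/def2-SVP to B3LYP-D3(BJ)/6-31G(d)//B3LYP-D3(BJ)/def2-SVP moves the barrier, counted from the separated molecules, by 0.8 kcal/mol, which counts as about the same. The next three levels share a second functional and differ in basis set. On the first of them, in electronic energy in the gas phase, the change from B3LYP-D3(BJ)/def2-SVP to M06-2X/6-31G(d)//B3LYP-D3(BJ)/def2-SVP moves the barrier, counted from the separated molecules, by 0.7 kcal/mol, which counts as about the same. On the second, in electronic energy in the gas phase, the change from B3LYP-D3(BJ)/def2-SVP to M06-2X/6-311+G(d,p)//B3LYP-D3(BJ)/def2-SVP raises the barrier, counted from the separated molecules, by 1.5 kcal/mol. On the third, in electronic energy in the gas phase, the change from B3LYP-D3(BJ)/def2-SVP to M06-2X/def2-TZVP//B3LYP-D3(BJ)/def2-SVP raises the barrier, counted from the separated molecules, by 4.5 kcal/mol. The last level has a third functional on the basis set of the geometry's own level: in electronic energy in the gas phase, the change from B3LYP-D3(BJ)/def2-SVP to ωB97X-D/def2-SVP//B3LYP-D3(BJ)/def2-SVP raises the barrier, counted from the separated molecules, by 3.2 kcal/mol.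

What, then, are the barriers themselves? The calculation gives a 10.8 kcal/mol barrier in electronic energy above the separated molecules at B3LYP-D3(BJ)/def2-SVP in the gas phase as the starting figure. The first single point comes out with a 10.0 kcal/mol barrier in electronic energy above the separated molecules at B3LYP-D3(BJ)/6-31G(d)//B3LYP-D3(BJ)/def2-SVP in the gas phase. The second functional shows a 10.2 kcal/mol barrier in electronic energy above the separated molecules at M06-2X/6-31G(d)//B3LYP-D3(BJ)/def2-SVP in the gas phase on the first of its basis sets. Its next basis set carries a 12.4 kcal/mol barrier in electronic energy above the separated molecules at M06-2X/6-311+G(d,p)//B3LYP-D3(BJ)/def2-SVP in the gas phase. Its third carries a 15.3 kcal/mol barrier in electronic energy above the separated molecules at M06-2X/def2-TZVP//B3LYP-D3(BJ)/def2-SVP in the gas phase. The last single point stands at a 14.0 kcal/mol barrier in electronic energy above the separated molecules at ωB97X-D/def2-SVP//B3LYP-D3(BJ)/def2-SVP in the gas phase.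

What energy separates the two reactants from `C[C@]12N=N[C@H](N=N1)[C@H](C(F)(F)F)[C@H]2C=O` at these same levels? The geometry's own level has a reaction energy of -19.9 kcal/mol in electronic energy between the separate, relaxed molecules of the two sides at B3LYP-D3(BJ)/def2-SVP in the gas phase. The first single point has a reaction energy of -20.5 kcal/mol in electronic energy between the separate, relaxed molecules of the two sides at B3LYP-D3(BJ)/6-31G(d)//B3LYP-D3(BJ)/def2-SVP in the gas phase. The three levels of the second functional have a reaction energy of -26.4 kcal/mol in electronic energy between the separate, relaxed molecules of the two sides at M06-2X/6-31G(d)//B3LYP-D3(BJ)/def2-SVP in the gas phase, then a reaction energy of -23.6 kcal/mol in electronic energy between the separate, relaxed molecules of the two sides at M06-2X/6-311+G(d,p)//B3LYP-D3(BJ)/def2-SVP in the gas phase, then a reaction energy of -20.0 kcal/mol in electronic energy between the separate, relaxed molecules of the two sides at M06-2X/def2-TZVP//B3LYP-D3(BJ)/def2-SVP in the gas phase. The last single point has a reaction energy of -25.3 kcal/mol in electronic energy between the separate, relaxed molecules of the two sides at ωB97X-D/def2-SVP//B3LYP-D3(BJ)/def2-SVP in the gas phase.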